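Here is the reaction on the board today: `C[N-:1][N+:7]#[C:4]c1ccc(F)cc1.C1[CH:6]=[CH:2]1>>C[N:1]1[N:7]=[C:4](c2ccc(F)cc2)[C@H:6]2C[C@@H:2]12`. Start with the groups. What sits on the reacting atoms of the open-chain partner? N1 carries a methyl group and a formal negative charge, and a single bond joins it to N7. N7 carries the formal positive charge and has no substituent at all: its only neighbours are N1 and C4. C4 is tied to N7 by a triple bond, and on its other side stands a phenyl ring with a fluorine at the para position.

And the other partner? It is a ring of three carbons. C6 and C2 each bear one hydrogen and share the double bond, and the third ring atom is a methylene group. The two ends of this double bond carry identical groups as drawn.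

Now count the ends you have to work with. The chain offers N1 and C4, and the double bond offers C6 and C2. Which atoms meet in the product? C4-C6 forms and N1-C2 forms, and these are the two new bonds of the step. C6-C2 drops to a single bond, and C4-N7 drops to a double bond. The methyl group stays on N1, the fluorinated phenyl ring stays on C4, and the methylene group still bridges C6 and C2. Both formal charges are gone as drawn. What you end up with is a bicycle: a five-membered ring holding both nitrogens, fused to the three-membered ring.

At the saddle point the reacting atoms form a ring of five atoms. How high is that pass?

No structure was relaxed in a solvent: each number there rests on single points at the gas-phase geometries and is set against the gas phase; energies are electronic, at B3LYP-D3(BJ)/def2-SVP, the barrier counted from the complex of the two partners; 0.5 kcal/mol or less counts as about the same. For this step the calculation gives a barrier of 3.1 kcal/mol in the gas phase. In acetonitrile the conductor-like model raises the barrier by 0.6 kcal/mol and SMD raises it by 0.9 kcal/mol. In toluene the conductor-like model raises the barrier by 0.4 kcal/mol and SMD raises it by 0.7 kcal/mol: the first counts as about the same as in the gas phase. In the conductor-like model the barrier comes out about the same in acetonitrile and in toluene: 0.2 kcal/mol apart. Charges are IAO charges. The labelled atoms are N1, N7 and C4 of the chain and C6 and C2 of the small ring: at them C4-C6 and N1-C2 form, C4-N7 drops to a double bond and C6-C2 drops to a single bond. At the transition state the labelled atoms bear 0.12 e less charge, signs aside, than at the reactant end of the path. In every 100 steps computed alike whose labelled atoms bear over 0.10 e less charge, signs aside, at the transition state, acetonitrile in the conductor-like model lowers the barrier in 31, raises it in 32 and leaves it about the same in 37: this step belongs to the 32 with the higher barrier; in SMD acetonitrile raises this step's barrier.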